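`CC[N:5]=[N+:6]=[N-:7].C[C:1](C)=[CH:9][N+](=O)[O-]`

Notes to self, for rereading later. The ring to keep in view has five atoms: N5, N6 and N7 from the azide, C1 and C9 from the alkene. The step as drawn is `CC[N:5]=[N+:6]=[N-:7].C[C:1](C)=[CH:9][N+](=O)[O-]>>CC[N:5]1[N:6]=[N:7][C:1](C)(C)[C@@H:9]1[N+](=O)[O-]`.

Left side, the azide: a chain of three nitrogens with the ethyl group on N5, N6 in the middle with the formal positive charge, and N7 at the open end with the formal negative charge. Left side, the alkene: C1 carries two methyl groups, C9 carries one hydrogen and the nitro group, and a double bond joins C1 to C9. Right side: the ethyl group still sits on N5, the two methyl groups on C1, the nitro group and the hydrogen on C9, and N5, N6, N7, C1 and C9 are closed into a ring.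

Two bonds form, N5-C9 and N7-C1. The new N5-C9 joins the carbon with the nitro group to the nitrogen with the ethyl group; the new N7-C1 joins the carbon with the two methyl groups to the open end of the azide. N5-N6 drops to a single bond, and C9-C1 drops to a single bond. The formal charges on N6 and N7 are gone on the right side, and a double bond joins N6 to N7.

The step drawn here, read from left to right, is a 1,3-dipolar cycloaddition of an azide to an alkene.

For the energies, read every energy as electronic energy at B3LYP-D3(BJ)/def2-SVP in the gas phase unless the sentence names something else, and every barrier as measured from the complex of the two partners. For the bonds, by bond order is meant the Wiberg bond order in the IAO basis, by charge the IAO charge.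

Take the pairs N5 with C9 and N7 with C1 along the path: once 4% of the stretch of the path in which the bonds change lies behind, the electronic energy at B3LYP-D3(BJ)/def2-SVP in the gas phase has come to 10.7 kcal/mol above the complex of the two partners; N5-C9 measures 2.50 Å (bond order 0.06), N7-C1 measures 2.50 Å (0.07).

Where does the transition state lie? The transition state is reached at 46% of the stretch of the path in which the bonds change.

How high is the barrier there? The calculation gives a barrier above the complex of the two partners, in electronic energy at B3LYP-D3(BJ)/def2-SVP in the gas phase that comes to 22.3 kcal/mol. Beside it stands a barrier above the complex of the two partners, in electronic energy at ωB97M-V/def2-TZVP//B3LYP-D3(BJ)/def2-SVP in the gas phase that comes to 25.6 kcal/mol.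

Is this transition state early or late? Judged by how far the bond changes have come at the transition state, 38% on average (under 40% early, over 60% late), the transition state is early; the per cent of the stretch says where it lies on the way, which is another measure. The path runs in one stage.

Same two pairs again, N5 with C9 and N7 with C1: once 96% of the stretch of the path in which the bonds change lies behind, the electronic energy at B3LYP-D3(BJ)/def2-SVP in the gas phase has come to 8.1 kcal/mol below the complex of the two partners; N5-C9 measures 1.54 Å (bond order 0.93), N7-C1 measures 1.54 Å (0.92).

The path goes on beyond the point at 96% of that stretch: the energy there is still 12.5 kcal/mol above the minimum at the product end of the path. The step comes out with a reaction energy of -20.6 kcal/mol between the minima at the two ends of the path, in electronic energy at B3LYP-D3(BJ)/def2-SVP in the gas phase.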